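Let us begin with what the forecaster could see: the two structures, the bonds that change, the level, the medium and what was asked. It saw no number of the calculation, so no length, no charge and no energy. We write the step on the board: `COC(=O)[N:8]=[N+:9]=[N-:2].C/[CH:7]=[CH:3]/C1CCC1>>COC(=O)[N:8]1[N:9]=[N:2][C@@H:7](C)[C@@H:3]1C1CCC1`.

The step drawn here, read from left to right, is a 1,3-dipolar cycloaddition of an azide to an alkene.

Partner A is `COC(=O)[N:8]=[N+:9]=[N-:2]`, which bears N2, N8 and N9, and partner B is `C/[CH:7]=[CH:3]/C1CCC1`, which bears C3 and C7.

Let us read the drawing slowly. In partner A the chain runs from N8 through N9 to N2, and N8 carries the ester group. In partner B a double bond joins C3 and C7; C7 carries a methyl group, C3 carries a cyclobutyl ring, and the two groups stand trans across the double bond. Two bonds form, N8-C3 and N2-C7. In the drawing C3-C7 drops to a single bond, and N8-N9 drops to a single bond as well. The product has a ring of five atoms: N8, N9, N2, C7 and C3.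

Now we follow the forecaster's thinking. The forecaster reasoned that the ester group on N8 would withdraw electron density from the azide. It expected this to lower the azide's occupied frontier orbital and to make N2 the more electrophilic end toward a plain dialkyl alkene. The forecaster reasoned that the cyclobutyl ring on C3 would cost that end of the addition more than the methyl group would cost the other. It expected the bond from N8 to C3 to lag. So N2-C7 should be the shorter distance at the transition state, and N8-C3 should be the longer one.

The forecaster thought that an unactivated internal alkene would react slowly. It judged the electronic match between the azide and a merely alkyl-substituted alkene to be only fair. It expected the complex of the two partners to be somewhat stabilized. The forecaster inferred a figure for the barrier above that complex from these points. It pictured both forming bonds still long at the transition state and the alkene only partly pyramidalized. It concluded that a strongly exothermic ring closure should go with an early transition state.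

Now we turn to the calculation. The path has a single stage. Take the bond at C7. The optimised structure has an N2-C7 distance of 2.11 Å at the transition state. The forecast of 2.15 Å for N2-C7 proved 0.04 Å too long, which counts as a hit. Then we go to the bond at C3, which has an N8-C3 distance of 2.23 Å. The forecast of 2.35 Å for N8-C3 proved 0.12 Å too long, which counts as a hit. For scale we write beside them an N2-C7 distance of 1.49 Å at the product end of the path and an N8-C3 distance of 1.47 Å.

We need a scale for the bonds as well. By bond order is meant the Wiberg bond order in the IAO basis, by charge the IAO charge, at B3LYP-D3(BJ)/def2-SVP. On that scale the forming bonds have a bond order of 0.27 for N8-C3 at the transition state and a bond order of 0.37 for N2-C7. The bonds inside the two partners have a bond order of 1.34 for N8-N9, a bond order of 2.12 for N9-N2 and a bond order of 1.51 for C3-C7. How far have the new bonds come? N8-C3 has covered 28% of the way to its product bond order, and N2-C7 has covered 38% of the way to its product bond order. On average the two forming bonds stand at 33% of their change in bond order. The blind forecast that the transition state would be early holds: this is an early transition state.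

Charge moves as well: partner A has taken up 0.18 e of charge at the transition state, and partner B has given up 0.18 e of charge at the transition state.

Now the energies, which we have held back until here. Here the level is ωB97M-V/def2-TZVP//B3LYP-D3(BJ)/def2-SVP in the gas phase, energies are told in electronic energy and a barrier is measured from the complex of the two partners, save where something else is named. What does it cost to bend the partners into shape? The electronic distortion energy of partner A at B3LYP-D3(BJ)/def2-SVP in the gas phase, 24.9 kcal/mol, is larger than that of partner B, 7.2 kcal/mol. Against that cost stands an electronic interaction energy of -20.2 kcal/mol between the two distorted partners at the transition state at B3LYP-D3(BJ)/def2-SVP in the gas phase. Over the whole step we have a -30.4 kcal/mol reaction energy at ωB97M-V/def2-TZVP//B3LYP-D3(BJ)/def2-SVP in the gas phase, in electronic energy, between the minima at the two ends of the path. A first number for the climb is a 12.0 kcal/mol barrier at B3LYP-D3(BJ)/def2-SVP in the gas phase, in electronic energy, above the separated molecules. Our last number is a 23.0 kcal/mol barrier at ωB97M-V/def2-TZVP//B3LYP-D3(BJ)/def2-SVP in the gas phase, in electronic energy, above the complex of the two partners. The blind forecast of 22.0 kcal/mol for the barrier in electronic energy above the complex of the two partners at ωB97M-V/def2-TZVP//B3LYP-D3(BJ)/def2-SVP in the gas phase proved 1.0 kcal/mol too low, which counts as a hit.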